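The bonds to be made in `C[C:6]1=[CH:1]C[CH:9]=[CH:4]1.c1coc([CH:2]=[O:3])n1>>C[C:6]1=[CH:4][C@H:9]2C[C@@H:1]1[C@H:2](c1ncco1)[O:3]2` are C1-C2 and C9-O3, and no bond in this step breaks outright. C1-C6 drops to a single bond, C4-C9 drops to a single bond and C2-O3 drops to a single bond; C6-C4 rises to a double bond. C1 and C9 are the two ring carbons on either side of the methylene group of the diene, C6 bears the methyl group, and C2 is the aldehyde carbon. The step drawn here, read from left to right, is a hetero-Diels-Alder reaction of a diene with a heterodienophile. At the saddle point the reacting atoms form a ring of six atoms, and the transition state is exo.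

The saddle point and the minima on both sides were optimised at B3LYP-D3(BJ)/def2-SVP in gas phase, and each further level here is a single point on those geometries. How high is the barrier at the level of the geometries? How far does the number differ from one level to the next, and what becomes of the reaction energy? Unless something else is named, an energy here is an electronic energy at B3LYP-D3(BJ)/def2-SVP in the gas phase and a barrier is counted from the separated molecules. At the level of the geometries, the calculation arrives at a 13.9 kcal/mol barrier at B3LYP-D3(BJ)/def2-SVP in the gas phase, in electronic energy, above the separated molecules. For the whole step it finds a -10.5 kcal/mol reaction energy at B3LYP-D3(BJ)/def2-SVP in the gas phase, in electronic energy, between the separate, relaxed molecules of the two sides.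

What does the dispersion term contribute at this saddle point? A single point with that term left out gives a 21.6 kcal/mol barrier at B3LYP/def2-SVP//B3LYP-D3(BJ)/def2-SVP in the gas phase, in electronic energy, above the separated molecules. Its reaction energy stands at a -3.5 kcal/mol reaction energy at B3LYP/def2-SVP//B3LYP-D3(BJ)/def2-SVP in the gas phase, in electronic energy, between the separate, relaxed molecules of the two sides. At B3LYP-D3(BJ)/def2-SVP, in electronic energy, the D3(BJ) dispersion term lowers the barrier, counted from the separated molecules, by 7.7 kcal/mol.

Two other basis sets come next, with the dispersion term kept. The first of the pair yields a 13.2 kcal/mol barrier at B3LYP-D3(BJ)/6-31G(d)//B3LYP-D3(BJ)/def2-SVP in the gas phase, in electronic energy, above the separated molecules, and the step comes out with a -11.1 kcal/mol reaction energy at B3LYP-D3(BJ)/6-31G(d)//B3LYP-D3(BJ)/def2-SVP in the gas phase, in electronic energy, between the separate, relaxed molecules of the two sides. Going from B3LYP-D3(BJ)/def2-SVP to B3LYP-D3(BJ)/6-31G(d)//B3LYP-D3(BJ)/def2-SVP, in electronic energy in the gas phase, moves the barrier, counted from the separated molecules, by 0.7 kcal/mol: the two values count as about the same. The second of the pair yields a 17.8 kcal/mol barrier at B3LYP-D3(BJ)/def2-TZVP//B3LYP-D3(BJ)/def2-SVP in the gas phase, in electronic energy, above the separated molecules, and the step comes out with a -4.2 kcal/mol reaction energy at B3LYP-D3(BJ)/def2-TZVP//B3LYP-D3(BJ)/def2-SVP in the gas phase, in electronic energy, between the separate, relaxed molecules of the two sides. Going from B3LYP-D3(BJ)/def2-SVP to B3LYP-D3(BJ)/def2-TZVP//B3LYP-D3(BJ)/def2-SVP, in electronic energy in the gas phase, raises the barrier, counted from the separated molecules, by 3.9 kcal/mol.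

A further functional closes the series, on the basis set of that last single point. This level gives a 16.7 kcal/mol barrier at ωB97M-V/def2-TZVP//B3LYP-D3(BJ)/def2-SVP in the gas phase, in electronic energy, above the separated molecules. For the step it gives a -14.1 kcal/mol reaction energy at ωB97M-V/def2-TZVP//B3LYP-D3(BJ)/def2-SVP in the gas phase, in electronic energy, between the separate, relaxed molecules of the two sides. Going from B3LYP-D3(BJ)/def2-SVP to ωB97M-V/def2-TZVP//B3LYP-D3(BJ)/def2-SVP, in electronic energy in the gas phase, raises the barrier, counted from the separated molecules, by 2.8 kcal/mol.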